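`C[C:2]1(C)[O:8][CH:3]=[C:9]1C(=O)C(F)(F)F>>C[C:2](C)=[C:9](C(=O)C(F)(F)F)[CH:3]=[O:8]`

`CCC(=O)[C:9]1=[CH:3][O:8][C:2]1(C)C>>CCC(=O)[C:9]([CH:3]=[O:8])=[C:2](C)C`

The two reactions drawn here belong to one class: read from left to right, each is a four-electron ring opening of a 2H-oxete.

One thing separates these two molecules: the acyl group on C9. In the trifluoroacetyl member the carbonyl of that group ends in a trifluoromethyl group, and in the propanoyl member it ends in an ethyl group. The rest of the two structures is the same. Each molecule is built on a four-membered ring of one oxygen and three carbons. Going round that ring, C2 carries two methyl groups and is bonded to O8, O8 is bonded to C3, C3 carries one hydrogen and is double-bonded to C9, and C9 is bonded back to C2. In both reactions O8-C2 breaks, and that opens the ring. O8-C3 rises to a double bond, C9-C2 rises to a double bond, and C3-C9 drops to a single bond. The changed group sits directly on C9, a reacting atom that keeps its three neighbours. The products are open chains. C3 is an aldehyde carbon, C2 keeps its two methyl groups, and C9 holds the aldehyde and the acyl group.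

Gaps of 1.0 kcal/mol or less are left uncalled; one set of geometries, from B3LYP-D3(BJ)/def2-SVP, serves both levels; electronic energy and the gas phase hold for every barrier here; the zero of both barriers is the reactant at its lowest located minimum.

For the trifluoroacetyl member the barrier at M06-2X/def2-TZVP is 24.8 kcal/mol, for the propanoyl member it is 26.1 kcal/mol: the two lie 1.3 kcal/mol apart, and the trifluoroacetyl member has the lower barrier.

The trifluoroacetyl member's barrier stands at 22.4 kcal/mol and the propanoyl member's at 23.5 kcal/mol at ωB97M-V/def2-TZVP; the trifluoroacetyl member's is the lower by 1.1 kcal/mol.

With the change of level the trifluoroacetyl member's barrier moves by -2.4 kcal/mol and the propanoyl member's by -2.6 kcal/mol; the gap between the two, counted as the propanoyl member's barrier less the trifluoroacetyl member's, changes from +1.3 kcal/mol to +1.1 kcal/mol, by 0.2 kcal/mol.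

Across 368 counted pairs of 264 reactions in this class, 2.6 kcal/mol is the median size of a barrier's move and 0.2 kcal/mol that of a gap's; eight of ten gaps move by 0.4 kcal/mol or less; where the gap is called at M06-2X/def2-TZVP, in 296 pairs, the order holds at ωB97M-V/def2-TZVP in 288, turns in none and is too close to call in 8; this pair is among those counted.

Should a further pair of this class come up, carry the gap over from M06-2X/def2-TZVP to ωB97M-V/def2-TZVP unchanged and allow 0.4 kcal/mol, which covers eight cases of ten; a single barrier is another matter: its median move, 2.6 kcal/mol, is at least twice the gap's, 0.2 kcal/mol; none of these numbers says how accurate either level is.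

This pair's own move of the gap, 0.2 kcal/mol, lies within the 0.4 kcal/mol of eight in ten; the pair's order holds: the trifluoroacetyl member has the lower barrier at M06-2X/def2-TZVP and at ωB97M-V/def2-TZVP.

How often such an estimate holds was counted on some computed cases of the class; for further cases it may hold less often.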